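In `CCO[C:2](=[O:8])[CH2:5][Si:9](C)(C)C` the carbonyl carbon C2 carries three neighbours: an ethoxy group, the doubly bonded oxygen O8 and the methylene carbon C5. C5 in turn holds the silicon atom Si9, which bears three methyl groups. Silicon and carbonyl oxygen are thus separated by two atoms, C5 and C2. In the product `CCO[C:2]([O:8][Si:9](C)(C)C)=[CH2:5]` the trimethylsilyl group sits on O8, and C5 has become a terminal methylene carbon. Reading the two drawings against each other gives the bookkeeping. Si9-O8 forms. Si9-C5 breaks. C5-C2 rises to a double bond. C2-O8 drops to a single bond. The ethoxy group and the three methyl groups on silicon are drawn the same on both sides.

What should such a shift look like? The forecaster reasoned that silicon would have to bridge C5 and O8 in the course of the migration. It reasoned that silicon can expand its coordination, so the shift should be concerted, with a single transition state and no intermediate. The forecaster expected the stronger bond to oxygen to pull the transition state forward, but it thought the cyclic arrangement would limit this, so the guess was a central transition state. Because silicon should readily accept a fifth contact, the forecaster expected the bond to O8 to be partly made while the bond to C5 would still be little stretched. The forecaster thought that the cyclic shift would carry a cost even when concerted, and it reasoned that the ethoxy group would do little to reduce that cost.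

Two conventions are needed for following the path. On the energies, what follows is electronic energy at B3LYP-D3(BJ)/def2-SVP in the gas phase wherever nothing else is named, with each barrier counted from the minimum at the reactant end of the path. On the bonds, by bond order is meant the Wiberg bond order in the IAO basis.

The place to look is the pair of contacts that silicon makes, one to the oxygen it is going to and one to the carbon it is leaving. Near the start of the stretch, at 3% of the stretch of the path in which the bonds change the electronic energy at B3LYP-D3(BJ)/def2-SVP in the gas phase is 18.0 kcal/mol above the minimum at the reactant end of the path, with Si9-O8 at 2.48 Å (bond order 0.07), Si9-C5 at 1.96 Å (0.78). The same two contacts are then worth inspecting at the top of the profile, where at 58% of that stretch the energy is 40.0 kcal/mol, with Si9-O8 at 1.96 Å (bond order 0.41), Si9-C5 at 2.34 Å (0.35). Here the bond to C5 is already more stretched than the forecaster expected. How is the path shaped between its two ends? The blind forecast that the path would run in one stage holds: the path has a single stage. Concerning the location of the saddle point along the bond changes, the forecast that the transition state would be central holds: judged by how far the bond changes have come, the transition state is central.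

Next comes the sequence of the two bonds to silicon. The forecast that Si9-O8 would change before Si9-C5 along the path stays open: the calculation does not settle it.

The remaining question is how high the profile stands. The path itself yields a barrier in electronic energy above the minimum at the reactant end of the path at B3LYP-D3(BJ)/def2-SVP in the gas phase that comes to 40.0 kcal/mol. A single-point energy on the same geometries leads to a barrier in electronic energy above the minimum at the reactant end of the path at ωB97M-V/def2-TZVP//B3LYP-D3(BJ)/def2-SVP in the gas phase that comes to 36.3 kcal/mol. As for the height, the blind forecast of 33.0 kcal/mol for the barrier in electronic energy above the minimum at the reactant end of the path at B3LYP-D3(BJ)/def2-SVP in the gas phase came out 7.0 kcal/mol too low.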